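`Fc1c(F)c(F)c([N:9]=[N+:1]=[N-:5])c(F)c1F.c1cc([C:3]#[CH:2])co1`

Let us stay at the board for a while with what is drawn. On the left sits an azide: a chain of three nitrogens, N9, N1 and N5, with a formal plus charge on N1 and a formal minus charge on N5. N9 carries a benzene ring, and each of the other five ring carbons bears a fluorine, so both carbons next to the one bonded to N9 have a fluorine on them. N5 is the open end of the chain and carries nothing else. On the right sits the alkyne, with a triple bond between C2 and C3. C2 is the terminal carbon and bears one hydrogen. C3 bears a furan ring, joined through a ring carbon that has no bond to the ring oxygen.

Written out, the step we want to talk through is this: `Fc1c(F)c(F)c([N:9]=[N+:1]=[N-:5])c(F)c1F.c1cc([C:3]#[CH:2])co1>>Fc1c(F)c(F)c(-[n:9]2[n:1][n:5][c:3](-c3ccoc3)[cH:2]2)c(F)c1F`. The step drawn here, read from left to right, is a 1,3-dipolar cycloaddition of an azide to an alkyne.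

Reading across the arrow, we see N9 bonded to C2 and N5 bonded to C3: N9-C2 forms and N5-C3 forms, two new bonds. The fluorinated ring stays on N9, the furan ring stays on C3, and C2 keeps its hydrogen. The product holds a new five-membered ring of three nitrogens and two carbons.

Now we want numbers for this step, and we take them one at a time. The setting, unless another is named: electronic energy, B3LYP-D3(BJ)/def2-SVP, the gas phase, with a barrier measured from the complex of the two partners. Bond orders are Wiberg bond orders in the IAO basis. The path runs in one stage. The atoms to watch are the pairs N9 with C2 and N5 with C3. In the calculation, the point at 2% of the stretch of the path in which the bonds change has an electronic energy at B3LYP-D3(BJ)/def2-SVP in the gas phase of 16.4 kcal/mol above the complex of the two partners, with 2.45 Å for N9-C2 (bond order 0.07), 2.58 Å for N5-C3 (0.07).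

Our next concern is the top of the climb. How high is the barrier? The calculation gives a 22.2 kcal/mol barrier in electronic energy above the complex of the two partners at B3LYP-D3(BJ)/def2-SVP in the gas phase. Beside it we write a 25.8 kcal/mol barrier in electronic energy above the complex of the two partners at ωB97M-V/def2-TZVP//B3LYP-D3(BJ)/def2-SVP in the gas phase.

Where does the transition state lie? The transition state comes at 33% of the stretch of the path in which the bonds change. How far have the two forming bonds come there? The two forming bonds have made 23% of their change in bond order at the transition state, on average: by that measure (under 40% early, over 60% late) it is early; where it lies on the way, in per cent of the stretch, is another measure.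

We turn to N9-C2 and N5-C3 once more and read them at the middle of the stretch. The point at 50% of the stretch of the path in which the bonds change has an electronic energy at B3LYP-D3(BJ)/def2-SVP in the gas phase of 18.2 kcal/mol above the complex of the two partners, with 2.05 Å for N9-C2 (bond order 0.48), 1.91 Å for N5-C3 (0.58). From the point at 50% of that stretch the energy has 77.3 kcal/mol yet to fall to the minimum at the product end of the path. For the step as drawn, the calculation arrives at a reaction energy that comes to -59.1 kcal/mol in electronic energy between the minima at the two ends of the path at B3LYP-D3(BJ)/def2-SVP in the gas phase.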